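We begin at the reactant end of the path, with two separate molecules on the board and all their bonds still as drawn. The step we have to think through is `C[Si](C)(C)[N:1]=[N+:4]=[N-:8].C[C:6]([N+](=O)[O-])=[CH2:2]>>C[Si](C)(C)[N:1]1[N:4]=[N:8][C@:6](C)([N+](=O)[O-])[CH2:2]1`. As drawn, from left to right, this step is a 1,3-dipolar cycloaddition of an azide to an alkene.

Let us read the atoms off one at a time. In the azide, N1 carries the trimethylsilyl group, N4 is the central nitrogen with the formal plus charge, and N8 is the terminal nitrogen with the formal minus charge. In the alkene, C2 is the methylene end, and C6 carries a methyl group and the nitro group. Now we look at the right-hand side of the arrow. N1 is joined to C2 there, and N8 is joined to C6, so two bonds form, N1-C2 and N8-C6. No bond breaks as drawn. N1-N4 drops to a single bond, and C2-C6 drops to a single bond. The drawn product holds a five-membered ring of three nitrogens and two carbons, with the trimethylsilyl group on one nitrogen and the methyl and nitro groups sharing one ring carbon.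

That much the drawing gives us, and the rest we have to ask of the calculation. Before any number goes up, we fix our terms. Unless the sentence names something else, read every energy as electronic energy at B3LYP-D3(BJ)/def2-SVP in the gas phase and every barrier as measured from the complex of the two partners. Bond orders are Wiberg bond orders in the IAO basis.

Where on the path does the transition state lie? The transition state is reached at 46% of the stretch of the path in which the bonds change. Along the path the bonds change in one stage. Is this transition state early or late? Early or late is judged here by the bond orders: on average the two forming bonds have come 39% of their way at the transition state (early under 40%, late over 60%), which makes it early; the place on the way, in per cent of the stretch, is a second measure. And how high does it stand? The calculation gives a 22.1 kcal/mol barrier at B3LYP-D3(BJ)/def2-SVP in the gas phase, in electronic energy, above the complex of the two partners. Beside that barrier we set a 24.4 kcal/mol barrier at ωB97M-V/def2-TZVP//B3LYP-D3(BJ)/def2-SVP in the gas phase, in electronic energy, above the complex of the two partners.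

Now we turn to N1 and C2, and to N8 and C6, and look at where these atoms stand. Once 50% of the stretch of the path in which the bonds change lies behind, the electronic energy at B3LYP-D3(BJ)/def2-SVP in the gas phase has come to 21.8 kcal/mol above the complex of the two partners; N1-C2 measures 1.95 Å (bond order 0.51), N8-C6 measures 2.16 Å (0.36).

We keep our eyes on the same four atoms, N1, C2, N8 and C6. Once 98% of that stretch lies behind, the energy has come to -6.1 kcal/mol; N1-C2 measures 1.51 Å (bond order 0.95), N8-C6 measures 1.63 Å (0.88).

From the point at 98% of that stretch the energy has 5.7 kcal/mol yet to fall to the minimum at the product end of the path. The whole step comes out with a -11.8 kcal/mol reaction energy at B3LYP-D3(BJ)/def2-SVP in the gas phase, in electronic energy, between the minima at the two ends of the path.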